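`C[C@H:4]1[CH:2]=[C:9](c2cccc([N+](=O)[O-])c2)[CH2:8][C:6]1=[O:3]`

The reactant is a five-membered cyclic ketone. Its carbonyl carbon C6, doubly bonded to O3, is joined to C4 and to C8. C4 carries a methyl group and one hydrogen, while C8 is a methylene carbon. The ring double bond lies between C2 and C9, and C9 carries a phenyl ring with a nitro group. The step as drawn is `C[C@H:4]1[CH:2]=[C:9](c2cccc([N+](=O)[O-])c2)[CH2:8][C:6]1=[O:3]>>C/[CH:4]=[CH:2]/[C:9](c1cccc([N+](=O)[O-])c1)=[CH2:8].[C-:6]#[O+:3]`.

As drawn, from left to right, this step is a cheletropic loss of carbon monoxide from a cyclic ketone to a diene.

C4-C6 and C8-C6 break, and C6 leaves with O3 as carbon monoxide. In the open chain that remains, C4-C2 rises to a double bond, C9-C8 rises to a double bond and C2-C9 drops to a single bond.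

From these structures the forecaster reasoned that two carbon-carbon single bonds must stretch before the new pi bonds and the tightening carbon-oxygen bond pay much back. The transition state should therefore sit high. The aryl group on C9 should lower the barrier by conjugating with the developing diene. The methyl group on C4 should help slightly in the same way. The forecaster expected two strong carbon-carbon sigma bonds to be lost. Two pi bonds, the carbon-oxygen triple bond and conjugation of the diene with the nitroaryl ring should compensate only in part. The forecaster concluded that the step should be uphill in electronic energy.

Energies are given in electronic energy at ωB97M-V/def2-TZVP//B3LYP-D3(BJ)/def2-SVP in the gas phase, unless something else is named, and a barrier is counted from the reactant at its lowest located minimum. How high is the saddle point? The calculation gives a barrier of 54.6 kcal/mol in electronic energy above the reactant at its lowest located minimum at ωB97M-V/def2-TZVP//B3LYP-D3(BJ)/def2-SVP in the gas phase. The blind forecast of 48.0 kcal/mol for the barrier in electronic energy above the reactant at its lowest located minimum at ωB97M-V/def2-TZVP//B3LYP-D3(BJ)/def2-SVP in the gas phase came out 6.6 kcal/mol too low.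

The same saddle point can be quoted in other kinds of energy. Zero-point energy is the vibrational energy that a molecule retains even at absolute zero. Including it brings a barrier of 51.9 kcal/mol in electronic energy with zero-point energy above the reactant at its lowest located minimum at ωB97M-V/def2-TZVP//B3LYP-D3(BJ)/def2-SVP in the gas phase. Enthalpy comes next, with a barrier of 52.3 kcal/mol in enthalpy above the reactant at its lowest located minimum at ωB97M-V/def2-TZVP//B3LYP-D3(BJ)/def2-SVP in the gas phase. Free energy follows as a barrier of 51.4 kcal/mol in free energy (harmonic, 1 atm) above the reactant at its lowest located minimum at ωB97M-V/def2-TZVP//B3LYP-D3(BJ)/def2-SVP in the gas phase. Going from electronic energy to free energy (harmonic, 1 atm) at B3LYP-D3(BJ)/def2-SVP in the gas phase lowers the barrier, counted from the reactant at its lowest located minimum, by 3.2 kcal/mol. The treatment of the low modes enters with a barrier of 51.4 kcal/mol in free energy (low modes after Grimme, 1 atm) above the reactant at its lowest located minimum at ωB97M-V/def2-TZVP//B3LYP-D3(BJ)/def2-SVP in the gas phase. The standard state enters with a barrier of 51.4 kcal/mol in free energy (harmonic, 1 M) above the reactant at its lowest located minimum at ωB97M-V/def2-TZVP//B3LYP-D3(BJ)/def2-SVP in the gas phase. Both changes at once yield a barrier of 51.4 kcal/mol in free energy (low modes after Grimme, 1 M) above the reactant at its lowest located minimum at ωB97M-V/def2-TZVP//B3LYP-D3(BJ)/def2-SVP in the gas phase.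

From where is the barrier counted? One further starting point appears in the calculation, with a barrier of 54.6 kcal/mol in electronic energy above the minimum at the reactant end of the path at ωB97M-V/def2-TZVP//B3LYP-D3(BJ)/def2-SVP in the gas phase.

Where does the step lead? The path ends at a 24.0 kcal/mol reaction energy in electronic energy between the minima at the two ends of the path at ωB97M-V/def2-TZVP//B3LYP-D3(BJ)/def2-SVP in the gas phase. The geometry level has a 28.9 kcal/mol reaction energy in electronic energy between the minima at the two ends of the path at B3LYP-D3(BJ)/def2-SVP in the gas phase. The two sides show a 24.5 kcal/mol reaction energy in electronic energy between the separate, relaxed molecules of the two sides at ωB97M-V/def2-TZVP//B3LYP-D3(BJ)/def2-SVP in the gas phase. The blind forecast of 7.0 kcal/mol for the reaction energy in electronic energy between the separate, relaxed molecules of the two sides at ωB97M-V/def2-TZVP//B3LYP-D3(BJ)/def2-SVP in the gas phase came out 17.5 kcal/mol too low.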